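Of the two ways in which `C/N=[N+](\C)[N-]C(=O)CC#N` can add across the alkyne `C#CC`, which has the lower barrier, and what distinguishes the two transition states?

Both paths start from the same two molecules, `C/[N:2]=[N+:7](\C)[N-:5]C(=O)CC#N` and `C[C:6]#[CH:4]`. One carries a chain of three nitrogens. N2 bears a methyl group and is doubly bonded to N7; N7 bears a methyl group and a formal positive charge; N5 bears the cyanoacetyl group and a formal negative charge. In the alkyne, C6 bears a methyl group and C4 bears a hydrogen. The two ends of the nitrogen chain each bond to one alkyne carbon, and a ring of five atoms closes. N2-N7 drops to a single bond, and the carbon-carbon triple bond ends as a double bond. N7 stands between N2 and N5 in both drawn products, and neither product shows a formal charge.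

What differs is the pairing of nitrogen and carbon. On path 2, `C/[N:2]=[N+:7](\C)[N-:5]C(=O)CC#N.C[C:6]#[CH:4]>>C[N:2]1[N:7](C)[N:5](C(=O)CC#N)[CH:4]=[C:6]1C`, N2-C6 forms and N5-C4 forms. This gives `CC1=CN(C(=O)CC#N)N(C)N1C`, where the nitrogen with the cyanoacetyl group is bonded to the ring carbon bearing hydrogen. On path 1, `C/[N:2]=[N+:7](\C)[N-:5]C(=O)CC#N.C[C:6]#[CH:4]>>C[N:2]1[N:7](C)[N:5](C(=O)CC#N)[C:6](C)=[CH:4]1`, N2-C4 forms and N5-C6 forms. This gives `CC1=CN(C)N(C)N1C(=O)CC#N`, where the same nitrogen is bonded to the ring carbon bearing the methyl group.

The bond orders are of Wiberg's kind, in the IAO basis, at B3LYP-D3(BJ)/def2-SVP, and they serve below as the measure of how far each new bond has come. Three questions are open. What do the two new bonds look like at each transition state? How high is each barrier? What sets the two transition states apart?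

Take path 2. Its saddle point, where the reacting atoms form a ring of five, shows 2.17 Å for N2-C6 and 2.12 Å for N5-C4 at the transition state of path 2. Are the two new bonds in balance here? N5-C4 and N2-C6 are about equally far along at the transition state of path 2.

Path 1 closes its ring of five through the other pairing. Which of its two distances is the shorter? N2-C4 at the transition state of path 1, 2.05 Å, is shorter than N5-C6, 2.26 Å.

Now the heights of the two barriers. What follows is electronic energy at ωB97M-V/def2-TZVP on geometries from B3LYP-D3(BJ)/def2-SVP in the gas phase wherever nothing else is named, with each barrier counted from the separated molecules. Going from path 2 to path 1 lowers the barrier in electronic energy above the separated molecules at ωB97M-V/def2-TZVP//B3LYP-D3(BJ)/def2-SVP in the gas phase by 1.4 kcal/mol, from 13.5 kcal/mol to 12.1 kcal/mol. On these barriers, path 1 is favoured over path 2, of the paths computed.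

What sets the two saddle points apart? Start with their place on the way from the separate molecules to the ring. The transition state is early in both paths. How far have the new bonds come on each path? The mean share of their change in bond order that the two forming bonds have made at the transition state of path 2, 31%, and that at the transition state of path 1, 31%, are about the same. How evenly are the two new bonds shared out at each saddle point? The synchronicity at the transition state of path 2, 0.98, is larger than that at the transition state of path 1, 0.86.

And what of the two ring products, which differ only in the pairing described above? The reaction energy in electronic energy between the separate, relaxed molecules of the two sides at ωB97M-V/def2-TZVP//B3LYP-D3(BJ)/def2-SVP in the gas phase on path 2, -60.8 kcal/mol, and that on path 1, -60.6 kcal/mol, are about the same.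

Finally, the same two saddle points have a second pair of barriers: the barrier in electronic energy above the separated molecules at B3LYP-D3(BJ)/def2-SVP in the gas phase on path 1, 5.8 kcal/mol, is lower than that on path 2, 7.9 kcal/mol.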